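Which bonds, by their atom labels, have to be made and broken in `[CH:2]#[N+:4][NH-:9].CN(C)[CH:1]=[CH2:8]>>CN(C)[C@@H:1]1[NH:9][N:4]=[CH:2][CH2:8]1`? As drawn, from left to right, this step is a 1,3-dipolar cycloaddition of a nitrile imine to an alkene. Two bonds form, C2-C8 and N9-C1. None breaks outright: C2-N4 drops to a double bond, and C8-C1 drops to a single bond.

What are you starting from? The molecule `[CH:2]#[N+:4][NH-:9]` is a chain of three heavy atoms, C2, N4 and N9. C2 is a carbon bearing one hydrogen and triply bonded to N4. N4 carries a formal positive charge and is singly bonded to N9, and N9 carries a formal negative charge and one hydrogen. The partner `[CH2:8]=[CH:1]N(C)C` is an alkene with its double bond between C1 and C8. C8 is the methylene end, with two hydrogens and nothing else. C1 bears one hydrogen and the dimethylamino group, joined through its nitrogen.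

Which end meets which? As drawn, the methylene end C8 goes to the carbon C2, and C1, the carbon with the dimethylamino group, goes to N9. N4 and N9 are joined by a single line on both sides of the arrow. No hydrogen changes place.

What is new in `CN(C)[C@H:1]1[CH2:8][CH:2]=[N:4][NH:9]1`? You now have a five-membered ring of C1, N9, N4, C2 and C8, neutral as drawn, with a double bond between C2 and N4. C1 is a stereocentre, drawn in one configuration, and bears its hydrogen and the dimethylamino group between N9 and C8.

On geometries from B3LYP-D3(BJ)/def2-SVP throughout: electronic energies in the gas phase, with barriers from the complex of the two partners. From the separated molecules this step's barrier at B3LYP-D3(BJ)/def2-SVP reads 0.2 kcal/mol; they first bind to a complex 7.4 kcal/mol below them, and from that complex the barriers here are counted. One caution: in a basis of this size each partner borrows the other's basis functions once the two are close, which lowers the complex and the transition state by a few kcal/mol against the separated molecules (basis-set superposition). This step's barrier reads 7.6 kcal/mol at B3LYP-D3(BJ)/def2-SVP and 9.5 kcal/mol at ωB97M-V/def2-TZVP, a move by +1.9 kcal/mol. Of its class 285 steps are computed alike: for them that move has a median of +1.8 kcal/mol, and eight of ten lie between +0.5 kcal/mol and +3.1 kcal/mol: this step lies inside that span. For a next step of this class computed alike: add the class's median to the barrier at B3LYP-D3(BJ)/def2-SVP and allow for 1.3 kcal/mol: in eight of ten or more of these steps the sum lay that near the barrier at ωB97M-V/def2-TZVP. This step's own sum, 9.4 kcal/mol, misses its barrier at ωB97M-V/def2-TZVP by 0.1 kcal/mol: within the allowance; with nothing added the two barriers lie 1.9 kcal/mol apart; this step is itself among the 285 steps counted.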